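`O=[N+]([O-])c1ccc([N:3]=[N+:9]=[N-:6])cc1.O=C[CH:8]=[CH2:5]`

Start with the ring of five atoms in which the bonds change, and take none of them on trust: N3, N9 and N6 from one molecule, C5 and C8 from the other. Here is the step as drawn: `O=[N+]([O-])c1ccc([N:3]=[N+:9]=[N-:6])cc1.O=C[CH:8]=[CH2:5]>>O=C[C@@H:8]1[N:6]=[N:9][N:3](c2ccc([N+](=O)[O-])cc2)[CH2:5]1`. As drawn, from left to right, this step is a 1,3-dipolar cycloaddition of an azide to an alkene.

Read the labels with care. In the azide chain N9 stands in the middle, between N3 and N6, and carries the formal plus charge, while N6 carries the formal minus charge. N3 bears the benzene ring, and the nitro group sits at the opposite position of that ring. N6 is the terminal nitrogen and bears nothing else. In the other molecule C5 is the methylene end of the double bond, and C8 bears the aldehyde group.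

What does the drawing demand? Two new bonds: N3-C5 forms and N6-C8 forms. C5-C8 drops to a single bond, and N3-N9 drops to a single bond as well. N6-N9 is drawn double on both sides of the arrow, and a drawing is only a drawing. In the new ring as drawn, N3 is joined to N9 and C5, N6 to N9 and C8, and C8 bears hydrogen, the aldehyde group, N6 and C5.

That much can be read off the structures. What stays open? How far apart do the reacting atoms stand, where does the transition state lie, how high is it, and how far have the forming bonds come there?

A drawing carries no energies, so the terms come next: energies are given in electronic energy at B3LYP-D3(BJ)/def2-SVP in the gas phase and a barrier is counted from the complex of the two partners, unless something else is named. Bond orders are Wiberg bond orders in the IAO basis.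

How far apart do N3 and C5 stand near the outset, and N6 and C8? 4% into the stretch of the path in which the bonds change, the electronic energy at B3LYP-D3(BJ)/def2-SVP in the gas phase stands at 8.7 kcal/mol above the complex of the two partners; N3-C5 is 2.48 Å long (bond order 0.08), N6-C8 is 2.75 Å long (0.04).

Where, then, does the transition state lie? The transition state is reached at 46% of the stretch of the path in which the bonds change.

And how high is it? The calculation gives a barrier that comes to 16.7 kcal/mol in electronic energy above the complex of the two partners at B3LYP-D3(BJ)/def2-SVP in the gas phase. Beside it stands a barrier that comes to 20.5 kcal/mol in electronic energy above the complex of the two partners at ωB97M-V/def2-TZVP//B3LYP-D3(BJ)/def2-SVP in the gas phase.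

How far have the forming bonds come by then? Early or late is judged here by the bond orders: on average the two forming bonds have come 35% of their way at the transition state (early under 40%, late over 60%), which makes it early; the place on the way, in per cent of the stretch, is a second measure. Along the path the bonds change in one stage.

How long are N3-C5 and N6-C8 further on the path? 75% into the stretch of the path in which the bonds change, the electronic energy at B3LYP-D3(BJ)/def2-SVP in the gas phase stands at 4.5 kcal/mol above the complex of the two partners; N3-C5 is 1.71 Å long (bond order 0.78), N6-C8 is 1.92 Å long (0.67).

The point at 75% of that stretch is not the path's end: its energy stands 25.0 kcal/mol above the minimum at the product end of the path. The step carries a -20.5 kcal/mol reaction energy in electronic energy between the minima at the two ends of the path at B3LYP-D3(BJ)/def2-SVP in the gas phase.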